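`Cl[c:7]1o[cH:8][cH:4][cH:6]1.COC(OC)[CH:3]=[O:2]>>COC(OC)[C@@H:3]1[C@:7]2(Cl)O[C@@H:8]([CH:4]=[CH:6]2)[O:2]1`

`Cl[c:7]1o[cH:8][cH:4][cH:6]1.CC(=O)OC[CH:3]=[O:2]>>CC(=O)OC[C@@H:3]1[C@:7]2(Cl)O[C@@H:8]([CH:4]=[CH:6]2)[O:2]1`

As drawn, from left to right, either reaction is a hetero-Diels-Alder reaction of a diene with a heterodienophile.

One group on C3 of the aldehyde is all that separates the two structures. In the dimethoxymethyl member that group is a carbon carrying two methoxy groups and a hydrogen; in the acetoxymethyl member it is a methylene carrying the oxygen of an acetate ester. The changed group sits directly on C3, an atom that gains a bond. The other partner is the same furan in both reactions, with chlorine on C7, a ring carbon bonded to the ring oxygen. C8 is the other such carbon and carries a hydrogen, C6 is next to C7, and C4 is next to C8. The diene runs C7, C6, C4, C8, and the aldehyde brings its C3-O2 double bond as the heterodienophile. In both reactions two bonds form: C7-C3 and C8-O2. No atom leaves. C3-O2, C7-C6 and C4-C8 each drop to a single bond, and C6-C4 rises to a double bond. Each product is a bridged bicycle with C7 and C8 as bridgeheads, linked by the furan oxygen, by C6 and C4, and by C3 and O2. Chlorine stays on C7.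

Each structure is the one optimised at B3LYP-D3(BJ)/def2-SVP, whatever the level of its energy; at 1.0 kcal/mol or less a gap counts as too close to call; for either member a barrier is the height above the separated molecules; every barrier below is an electronic energy in the gas phase. Each member's transition state is the exo one; the endo paths are not compared here. At B3LYP-D3(BJ)/def2-SVP one finds a barrier of 19.9 kcal/mol for the dimethoxymethyl member and of 22.7 kcal/mol for the acetoxymethyl member, a gap of 2.8 kcal/mol with the dimethoxymethyl member as the lower. At ωB97M-V/def2-TZVP the barrier is 22.1 kcal/mol for the dimethoxymethyl member and 25.0 kcal/mol for the acetoxymethyl member: the two lie 2.9 kcal/mol apart, and the dimethoxymethyl member has the lower barrier. Between B3LYP-D3(BJ)/def2-SVP and ωB97M-V/def2-TZVP the two barriers move by +2.2 kcal/mol (the dimethoxymethyl member) and +2.3 kcal/mol (the acetoxymethyl member); taken as the acetoxymethyl member's barrier less the dimethoxymethyl member's, the gap is +2.8 kcal/mol at B3LYP-D3(BJ)/def2-SVP and +2.9 kcal/mol at ωB97M-V/def2-TZVP, a move of 0.1 kcal/mol. For the 1,481 pairs counted in this class, which 1,344 reactions make up, a barrier's move has a median size of 5.6 kcal/mol, a gap's move one of 0.5 kcal/mol, and eight of ten gaps move by no more than 1.1 kcal/mol; of the 1,091 pairs with a called gap at B3LYP-D3(BJ)/def2-SVP the order is the same at ωB97M-V/def2-TZVP for 994, the other way round for 2 and too close to call for 95; this pair is among those counted. Turning to a further pair of the class, the gap at ωB97M-V/def2-TZVP is usually found within 1.1 kcal/mol of the gap at B3LYP-D3(BJ)/def2-SVP; the barriers themselves move at least twice as far: 5.6 kcal/mol in the median against 0.5 kcal/mol; the 1.1 kcal/mol comes from the spread of the gaps' moves and says nothing of the error of either level. The gap of this pair moves by 0.1 kcal/mol, which lies within the 1.1 kcal/mol that covers eight cases of ten; the dimethoxymethyl member has the lower barrier at B3LYP-D3(BJ)/def2-SVP and at ωB97M-V/def2-TZVP alike: the order holds.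

How often such an estimate holds was counted on some computed cases of the class; for further cases it may hold less often.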